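On seeing `C1C[NH+:5](CC1)[C@](OCC(F)(F)F)(/C(=C/c1nc2c(n1C)cccc2)O)[O-:7].[nH:6]1[c:3](=[O:4])cccc1>>C1C[N:5](CC1)[C@@]([OH:7])(/C(=C/c1n(C)c2ccccc2n1)O)OCC(F)(F)F.c1ccc[n:6][c:3]1[OH:4]` the forecaster thought that the pyridone should bridge the two charged sites of the substrate.

Reading the drawing for my own use: in the substrate, N5 carries H5 and a formal plus charge, and O7 carries a formal minus charge. N5 and O7 sit on one carbon, which also bears the trifluoroethoxy group. The amine part of the substrate is a five-membered ring, and the pyridone is a six-membered ring. In the pyridone, N6 carries H6 and C3 carries O4 as a carbonyl. On the product side, O7-H6 and H5-O4 are new bonds, N5-H5 and N6-H6 are lost, and O4-C3 turns into a single bond.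

The forecaster reasoned that separated charges on atoms bound to the same carbon should be very costly. It thought that neutralising them should release considerable energy, even after paying for the tautomer change of the pyridone. The forecaster expected the trifluoroethoxy group to temper the basicity of O7 and to make the proton on N5 more acidic. It judged that the alkoxide should remain a strong base and the ammonium a good acid. The forecaster concluded that such a transfer should be strongly downhill and prearranged by the bridge, and it judged the barrier on those terms.

The forecaster reasoned that the naked alkoxide should be the strongest driving force. It expected H6 to run ahead and to be largely delivered to O7 in the transition state. The forecaster thought that loss of H6 should make O4 basic enough to pull H5 from N5. It expected that second transfer to be behind the other, with H5 short of a finished bond to O4 at the saddle point.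

What happens here is a proton relay by way of 2-pyridone which converts a zwitterionic tetrahedral adduct into the neutral form.

OrbMol v2 (a neural network potential) gave structures and energies.

Barriers start from the reactant-side minimum, as gas-phase electronic energy, save where noted; at the reactant end the molecules form one complex.

How high is this step? The computation finds a barrier of 5.4 kcal/mol. The blind guess of 3.0 kcal/mol for the barrier lay 2.4 kcal/mol too low. The step as a whole comes with a -2.5 kcal/mol reaction energy, between the path's two minima, the products staying together as one complex. At this level, and between those minima, the step is less downhill than the forecaster expected. The path started from one initial conformer.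

Now the saddle point, and H6 to begin with. The computed structure shows O7-H6 at 1.20 Å at the saddle. The forecast of 1.15 Å for O7-H6 was 0.05 Å too short. For comparison, the other side of the reaction has an O7-H6 distance of 1.00 Å at the path's product end. On the N6 side, the structures show N6-H6 of length 1.05 Å at the path's reactant end and N6-H6 measuring 1.28 Å in the transition state.

Bond orders are of Wiberg's kind, computed with GFN2-xTB. For H6 the saddle point has O7-H6 with a bond order of 0.44 at the saddle point and N6-H6 with a bond order of 0.43.

Then H5. On the N5 side, the structures show N5-H5 of length 1.05 Å in the path's first minimum and N5-H5 measuring 1.20 Å at the transition state. N5-H5 in the transition structure, 1.20 Å, is shorter than N6-H6, 1.28 Å. The saddle point also carries N5-H5 with a bond order of 0.53 at the transition state, H5-O4 with a bond order of 0.35 and O4-C3 with a bond order of 1.34. On the oxygen side, the computed product has an H5-O4 length of 1.00 Å at the product end of the path. The saddle point itself has H5-O4 measuring 1.30 Å in the transition state. The forecast of 1.35 Å for H5-O4 proved 0.05 Å too long. The potential mimics ωB97M-V in def2-TZVPD. To agree with DFT on steps of this kind, the energy of the saddle point was lowered by three tenths of a kcal/mol.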